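`[H]/[O+]=[C-:8]\[O:7][C:1](C)(C)[CH:9](C)O`

A: The forecaster thought first of the divalent carbon C8, which it pictured between two oxygens, with O7 tied to a carbon bearing no hydrogen. It reasoned that the lone pair on C8 would pick up H9 from C9 while the carbon-oxygen bond at C1 gave out.

B: Let me read the drawing myself. The reactant is `[H]/[O+]=[C-:8]\[O:7][C:1](C)(C)[CH:9](C)O`, and the products are `O[CH:8]=[O:7]` and `C[C:9](O)=[C:1](C)C`. C8-H9 forms, C9-H9 breaks, C1-O7 breaks. The reacting atoms C8, O7, C1, C9 and H9 make a ring of five at the transition state. How did the forecaster get from there to a barrier?

A: It weighed two sides. The forecaster reasoned that the tertiary C1 could carry positive charge as its bond to oxygen stretched. It thought that the hydroxyl group on C9 would make H9 hydride-like and would support the developing double bond. Against that, the forecaster argued that a ring this small should force a bent hydrogen transfer. It also judged that the carbene carbon, fed by both oxygens, would be a reluctant acceptor. From these it expected a barrier of middling height.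

B: And the look of the transition state?

A: The forecaster expected a carbene turning into an acid carbonyl to release a great deal of energy. It inferred that the transition state should therefore be early. The forecaster pictured H9 still close to C9, and it expected the contact to C8 to be long.

B: Then on to the computed structure.

The RGD1 data set reports no path followed from this saddle point at a DFT level; it assigned the saddle point to this reaction with a trained classifier. The saddle point and the energies are the set's: electronic energies at B3LYP-D3/TZVP in the gas phase, each side as the set optimised it, each molecule on its own. Ours, at B3LYP-D3(BJ)/def2-SVP on the set's geometries, are the bond orders (Wiberg, IAO basis) and the IAO charges.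

A: Take the hydrogen. The optimised saddle point has a C8-H9 distance of 1.71 Å at the transition state. The forecast of 1.65 Å for C8-H9 is 0.06 Å shorter than the calculated value and counts as a hit.

B: What of the bond that H9 leaves?

A: There the geometry shows a C9-H9 distance of 1.19 Å. For this bond, the forecast of 1.22 Å for C9-H9 is 0.03 Å longer than the calculated value and counts as a hit.

B: The third changing bond is C1-O7. Where does it stand?

A: The structure has a C1-O7 distance of 2.13 Å, and the bond-order analysis assigns a bond order of 0.32 for C1-O7. In shares of change: C1-O7 stands at 64% of its change in bond order, while C8-H9 stands at 27% of its change in bond order.

B: And C9-H9 by the same count?

A: C9-H9 stands at 30% of its change in bond order. Across all three, the three forming and breaking bonds have made 41% of their change in bond order on average, with a synchronicity of 0.71 at the transition state.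

B: How is the saddle point placed between the two sides, then?

A: The blind forecast that the transition state would be early does not hold: the saddle point is central.

B: Now the energies. What does the step release?

A: The data set yields a reaction energy of -27.6 kcal/mol. The way back has a reverse barrier above the separate products that comes to 51.0 kcal/mol.

B: How high is the forward climb?

A: The calculation finds a barrier of 23.4 kcal/mol above the reactant. On that height, the blind forecast of 19.0 kcal/mol for the barrier lies 4.4 kcal/mol under the calculated value.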